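`FC(F)(F)[C:1]#[N+:2][O-:5].C[C:8](C)=[CH:6]Cl`

On one molecule a trifluoromethyl group sits on C1, and C1 is triply bonded to N2, which carries O5. On the other molecule C8 bears two methyl groups, and C6, its partner in the double bond, bears a chlorine and a hydrogen. The reaction as drawn is `FC(F)(F)[C:1]#[N+:2][O-:5].C[C:8](C)=[CH:6]Cl>>C[C:8]1(C)[C:1](C(F)(F)F)=[N:2][O:5][C@@H:6]1Cl`.

What kind of chain is C1, N2, O5? It is a nitrile oxide, with N2 in the middle, a formal plus charge on N2 and a formal minus charge on O5. C1 and O5 are its two ends.

Which atoms join up? The product settles that. C1 is bonded to C8 there, and O5 is bonded to C6. Two bonds form, C1-C8 and O5-C6. So the carbon with the two methyl groups meets the carbon end of the chain, and the carbon with the chlorine meets the oxygen end.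

What becomes of the multiple bonds? C8-C6 drops to a single bond. C1-N2 is triple in the reactant and double in the product. The formal charges on N2 and O5 are absent from the product as drawn.

How many neighbours does each atom have? C8 goes from three to four, and so does C6. C1 goes from two to three, O5 from one to two, and N2 has two on both sides.

What does the product look like? It has a five-membered ring of C1, N2, O5, C6 and C8. The trifluoromethyl group, the two methyl groups, the chlorine and the hydrogen on C6 all stay on the atoms that carried them. No atom leaves: the product holds every atom of both molecules. C6 is a stereocentre as drawn.

What shape does the passage take? At the saddle point the reacting atoms form a ring of five atoms.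

How high is the barrier to that saddle point?

Each number in a solvent rests on single points at the gas-phase geometries, in electronic energy at B3LYP-D3(BJ)/def2-SVP, and is set against the gas phase; the barrier is counted from the complex of the two partners; up to 0.5 kcal/mol counts as about the same. The calculation gives this step a barrier of 16.9 kcal/mol in the gas phase.

Acetonitrile leaves the barrier unchanged to the tenth of a kcal/mol in the conductor-like model and raises it by 0.2 kcal/mol in SMD: both count as about the same as in the gas phase. Toluene leaves the barrier unchanged to the tenth of a kcal/mol in the conductor-like model and raises it by 0.6 kcal/mol in SMD: the first counts as about the same as in the gas phase. Between the two solvents in the conductor-like model the barrier differs by 0.0 kcal/mol, which counts as about the same.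

By charge is meant the IAO charge. The labelled atoms are C1, N2 and O5 of the chain and C6 and C8 of the other molecule, the atoms of the product's ring as drawn: C1-C8 and O5-C6 form, C8-C6 drops to a single bond, and C1-N2 is triple in the reactant and double in the product. At the transition state the labelled atoms bear 0.23 e less charge, signs aside, than at the reactant end of the path. In every 100 steps computed alike whose labelled atoms bear over 0.10 e less charge, signs aside, at the transition state, acetonitrile in the conductor-like model lowers the barrier in 31, raises it in 34 and leaves it about the same in 35: this step belongs to the 35 with about the same barrier; in SMD acetonitrile leaves this step's barrier about the same.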